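In `C=CC[N+:3](=[CH2:5])[O-:7].COC[C:4](C)=[CH2:1]>>C=CC[N:3]1[CH2:5][C@:4](C)(COC)[CH2:1][O:7]1`, an allyl group sits on N3. The same nitrogen bears the formal positive charge and carries O7, with a formal negative charge on the oxygen, along with a double bond to the methylene carbon C5. On the alkene, C4 bears a methyl group and a methoxymethyl group, whose ether oxygen stands one carbon removed from C4; the double bond of C4 runs to C1, a methylene end with no substituent.

As drawn, from left to right, this step is a 1,3-dipolar cycloaddition of a nitrone to an alkene.

The drawing fixes the connections: the new bond C5-C4 joins the methylene carbon of the nitrone to the substituted alkene carbon, and the new bond O7-C1 joins the oxygen to the methylene end. C5-N3 drops to a single bond, and C4-C1 drops to a single bond. In `C=CC[N:3]1[CH2:5][C@:4](C)(COC)[CH2:1][O:7]1` a ring of five atoms stands closed, running N3, C5, C4, C1, O7 and back to N3. There C4 carries four carbon neighbours, namely C5, C1, the methyl carbon and the methylene carbon of the methoxymethyl group, and it is drawn as a stereocentre. The formal charges on N3 and O7 are gone from the drawing, and the allyl double bond is drawn unchanged on both sides. The transition state of this step is endo, with the methyl group as reference.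

The level is B3LYP-D3(BJ)/def2-SVP in the gas phase, the energies are given in electronic energy and a barrier is counted from the complex of the two partners, unless something else is named. By bond order is meant the Wiberg bond order in the IAO basis, by charge the IAO charge. The two pairs of atoms to look at along the path are C5 with C4 and O7 with C1: at 3% of the stretch of the path in which the bonds change, the electronic energy at B3LYP-D3(BJ)/def2-SVP in the gas phase is 8.9 kcal/mol above the complex of the two partners, with C5-C4 at 2.75 Å (bond order 0.05), O7-C1 at 2.54 Å (0.06).

Where does the transition state lie? The transition state is reached at 50% of the stretch of the path in which the bonds change, and judged by how far the bond changes have come, the transition state is early. The path runs in one stage.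

How high is it? The calculation gives a barrier of 19.2 kcal/mol at B3LYP-D3(BJ)/def2-SVP in the gas phase, in electronic energy, above the complex of the two partners. Beside it stands a barrier of 21.1 kcal/mol at ωB97M-V/def2-TZVP//B3LYP-D3(BJ)/def2-SVP in the gas phase, in electronic energy, above the complex of the two partners.

Beyond that saddle point, C5 with C4 and O7 with C1 are again the pairs to read: at 99% of the stretch of the path in which the bonds change, the electronic energy at B3LYP-D3(BJ)/def2-SVP in the gas phase is 11.1 kcal/mol below the complex of the two partners, with C5-C4 at 1.61 Å (bond order 0.92), O7-C1 at 1.57 Å (0.89). At 99% of that stretch the path is not yet at its end: the energy there lies 8.4 kcal/mol above the minimum at the product end of the path. The step as a whole carries a -19.5 kcal/mol reaction energy at B3LYP-D3(BJ)/def2-SVP in the gas phase, in electronic energy, between the minima at the two ends of the path.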